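Here is the structure: `FC(F)(F)c1cc(N[C:8]([N:5]2[CH2:3][CH2:4][N:9]([C:10](CC3CCCCC3)=[O:1])[CH2:2][C@H:7]2[c:11]2ccccc2)=[S:6])cc(C(F)(F)F)c1`. Start at the end with the benzene ring and its trifluoromethyl groups, and walk inward along the chain. A nitrogen carrying hydrogen links that ring to C8, the thiocarbonyl carbon with sulfur S6, and C8 is bonded to N5, which belongs to a piperazine ring. Go round that ring and you pass C3, C4, N9, C2 and C7, and C7 closes back onto N5. C7 carries the phenyl group through C11, and N9 carries the amide carbon C10 with its oxygen O1, from which a methylene leads to a cyclohexyl ring at the far end. Read the moving atoms in order, C4-C3-N5-C7-C2-N9, and you walk the whole ring. What kind of step do you have in front of you? The step is a piperazine ring leaving its chair. Which chair is it? The chair is the one in which C11 on C7 is axial. The path starts from this chair, which need not be the lower one. Behind the energies and geometries stands OrbMol v2 (a neural network potential).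

The forecaster judged N5 and N9 both nearly flat, with N5 sharing its lone pair with C8 and N9 sharing its lone pair with C10, and reasoned that this removed torsional stiffness and made leaving the chair somewhat cheaper than in cyclohexane. The forecaster held that the phenyl on C7 sat axial to avoid the thiourea plane at N5 and expected it to stay pseudo-axial during the motion, keeping part of that strain. A twist-boat, the forecaster thought, would still ease the contacts between the phenyl and the axial hydrogens on C3 and beyond C2, offsetting part of the usual penalty, though counting the latter contact was a mistake, since the ring atom beyond C2 is N9, which carries no hydrogen. The thiourea and amide planes were expected to stay largely intact, and the aryl group and the cyclohexylmethyl tail were taken as distant spectators with small dispersion contacts at most. The barrier was attributed to eclipsing along C3-C4 and C2-C7 in a half-chair-like geometry, with partial pyramidalisation at the nitrogens. The twist-boat was pictured a little below its usual height above the chair, helped by the flat nitrogens and the relieved contacts.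

What did the calculation find? The ring sets out as a chair and ends as a boat-like form. The zero is the starting form, with gas-phase electronic energy, where nothing else is named. Your path crosses a saddle point 6.0 kcal/mol above the start in electronic energy. The path started from one starting conformer. Thermal corrections give 6.2 kcal/mol as the free energy of activation at 298 K (Grimme's treatment of low modes). How did the forecast fare on that climb? On the barrier in electronic energy the forecaster named 10.5 kcal/mol, which is 4.5 kcal/mol too high.

Where does the path end? The second minimum sits 3.8 kcal/mol above the first in electronic energy. In free energy at 298 K the end lies at 3.9 kcal/mol against the start. Standing there, you look at a barrier of 2.2 kcal/mol in electronic energy for the way back. And the forecast for this end point? For end minus start in electronic energy the forecast came to 4.5 kcal/mol, 0.7 kcal/mol too high. Bear in mind what stands behind these energies. The potential was fitted to ωB97M-V with def2-TZVPD.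

What do the ring nitrogens and their neighbours do along the way? The angle sum at N9 is about 355° in the chair, 360° at the saddle point and about 360° in the boat-like form. The forecast of partial pyramidalisation at the saddle did not hold for N9, which is flat there. The departure from flat about N5-C8 is about 10° at the transition state. The twist about C10-N9 (zero when flat) measures about 0° at the saddle. Where does the ring go from here? This is the first leg of a ring inversion; the way on to the other chair was not computed.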